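`O=[N+]([O-])c1cccc([C:3]2=[C:4](Cl)[C@H:2]3CC[C@@H:5]2[C:7]3=[O:8])c1`

Start with the carbonyl carbon C7, which bridges the two ring carbons C2 and C5. C2 is bonded to C4, which carries the chlorine atom. C5 is bonded to C3, which carries a phenyl ring with a nitro group in the meta position. C3 and C4 share the drawn double bond, and two methylene groups link C2 to C5 as a second bridge.

What happens to this skeleton? The step as drawn runs `O=[N+]([O-])c1cccc([C:3]2=[C:4](Cl)[C@H:2]3CC[C@@H:5]2[C:7]3=[O:8])c1>>[O+:8]#[C-:7].O=[N+]([O-])c1cccc([C:3]2=[CH:5]CC[CH:2]=[C:4]2Cl)c1`.

As drawn, from left to right, this step is a cheletropic loss of carbon monoxide from a cyclic ketone to a diene.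

Which bonds change? C2-C7 and C5-C7 break. C2-C4 rises to a double bond, C3-C5 rises to a double bond, and C4-C3 drops to a single bond. C7 and O8 leave as carbon monoxide, while the chlorine atom stays on C4 and the nitrophenyl group stays on C3.

What should the passage cost? The forecaster expected a single transition state in which both carbon-carbon bonds stretch together. It reasoned that this synchronous cleavage would enjoy partial conjugative stabilisation at the saddle point.

How should the two ends compare? The forecaster reasoned that the new ring would keep two saturated carbons and so offer less gain than a benzene ring would. It argued that two carbon-carbon single bonds would be traded for one pi bond and the extra bond order in carbon monoxide. The forecaster expected the triple bond of carbon monoxide and the extended conjugation to carry the step downhill.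

How high is the saddle point, then? What follows is electronic energy at ωB97M-V/def2-TZVP on geometries from B3LYP-D3(BJ)/def2-SVP in the gas phase wherever nothing else is named, with each barrier counted from the reactant at its lowest located minimum. The saddle point presents a barrier in electronic energy above the reactant at its lowest located minimum at ωB97M-V/def2-TZVP//B3LYP-D3(BJ)/def2-SVP in the gas phase that comes to 38.6 kcal/mol. The blind forecast of 32.0 kcal/mol for the barrier in electronic energy above the reactant at its lowest located minimum at ωB97M-V/def2-TZVP//B3LYP-D3(BJ)/def2-SVP in the gas phase came out 6.6 kcal/mol too low.

What becomes of that figure in other kinds of energy? Counting zero-point motion yields a barrier in electronic energy with zero-point energy above the reactant at its lowest located minimum at ωB97M-V/def2-TZVP//B3LYP-D3(BJ)/def2-SVP in the gas phase that comes to 35.8 kcal/mol. Enthalpy comes next, with a barrier in enthalpy above the reactant at its lowest located minimum at ωB97M-V/def2-TZVP//B3LYP-D3(BJ)/def2-SVP in the gas phase that comes to 36.3 kcal/mol. The harmonic free energy gives a barrier in free energy (harmonic, 1 atm) above the reactant at its lowest located minimum at ωB97M-V/def2-TZVP//B3LYP-D3(BJ)/def2-SVP in the gas phase that comes to 35.0 kcal/mol. On the molar standard state the figure is a barrier in free energy (harmonic, 1 M) above the reactant at its lowest located minimum at ωB97M-V/def2-TZVP//B3LYP-D3(BJ)/def2-SVP in the gas phase that comes to 35.0 kcal/mol.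

One treatment of the soft vibrations remains. Grimme's scheme gives each vibration an entropy between that of a harmonic oscillator and that of a free rotor, the closer to the rotor the softer the vibration, while zero-point energy and enthalpy stay harmonic. This scheme brings a barrier in free energy (low modes after Grimme, 1 atm) above the reactant at its lowest located minimum at ωB97M-V/def2-TZVP//B3LYP-D3(BJ)/def2-SVP in the gas phase that comes to 35.4 kcal/mol. On the molar standard state it brings a barrier in free energy (low modes after Grimme, 1 M) above the reactant at its lowest located minimum at ωB97M-V/def2-TZVP//B3LYP-D3(BJ)/def2-SVP in the gas phase that comes to 35.4 kcal/mol.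

Where does the step lead?

The path ends with a reaction energy in electronic energy between the minima at the two ends of the path at ωB97M-V/def2-TZVP//B3LYP-D3(BJ)/def2-SVP in the gas phase that comes to 6.6 kcal/mol. The same path also carries a reaction energy in electronic energy between the minima at the two ends of the path at B3LYP-D3(BJ)/def2-SVP in the gas phase that comes to 9.7 kcal/mol. The separated products show a reaction energy in electronic energy between the separate, relaxed molecules of the two sides at ωB97M-V/def2-TZVP//B3LYP-D3(BJ)/def2-SVP in the gas phase that comes to 8.8 kcal/mol. The blind forecast of -10.0 kcal/mol for the reaction energy in electronic energy between the separate, relaxed molecules of the two sides at ωB97M-V/def2-TZVP//B3LYP-D3(BJ)/def2-SVP in the gas phase came out 18.8 kcal/mol too low.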